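I take this one step at a time. The forecaster thought of a neutral four-centre exchange as soon as the two structures appeared. I start from what is drawn. Partner A is `C=[CH:8][O:2]C`, which bears O2 and C8, and partner B is `C[C:3]#[N:6]`, which bears C3 and N6. In partner A, O2 stands between C8 and a methyl group, and C8 carries the vinyl double bond. In partner B, C3 carries a methyl group and a triple bond to N6. In the product, N6 bears the vinyl group, and C3 bears O2 with its methyl group. So C8-O2 breaks, C8-N6 forms, C3-O2 forms, and C3-N6 goes from a triple bond to a double bond. I count the reacting atoms: C8, O2, C3, N6. At the transition state they form a ring of four atoms. Nothing carries a formal charge. That much is fixed.

Now the forecaster's line of thought. The forecaster argued that a neutral step with no catalyst should have to trade a strong carbon-oxygen single bond against a carbon-nitrogen triple bond in one four-atom array. The forecaster concluded that the barrier should come close to the price of breaking that carbon-oxygen bond outright. The forecaster pictured C8-O2 stretched beyond its normal length at the top of the climb. The forecaster assumed that nitrogen would have gained only a partial hold on C8 at that point. The forecaster reasoned that four-centre transition states should sit near the middle. It argued that the two partial bonds to C8 should be of similar extension, and that the triple bond should have lost only part of its order. So the forecaster concluded that the transition state would be central.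

Those are the expectations. I turn to the calculation, and I take the energies before anything else. What follows is electronic energy at ωB97M-V/def2-TZVP on geometries from B3LYP-D3(BJ)/def2-SVP in the gas phase wherever nothing else is named, with each barrier counted from the complex of the two partners. I begin with the separated molecules: the calculation gives a barrier of 72.1 kcal/mol in electronic energy above the separated molecules at B3LYP-D3(BJ)/def2-SVP in the gas phase. Then the complex: I write down a barrier of 78.8 kcal/mol in electronic energy above the complex of the two partners at ωB97M-V/def2-TZVP//B3LYP-D3(BJ)/def2-SVP in the gas phase. The blind forecast of 55.0 kcal/mol for the barrier in electronic energy above the complex of the two partners at ωB97M-V/def2-TZVP//B3LYP-D3(BJ)/def2-SVP in the gas phase lies 23.8 kcal/mol under the calculated value. The step closes with a -2.4 kcal/mol reaction energy in electronic energy between the minima at the two ends of the path at ωB97M-V/def2-TZVP//B3LYP-D3(BJ)/def2-SVP in the gas phase.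

Next, the price of distortion. The electronic distortion energy of partner B at B3LYP-D3(BJ)/def2-SVP in the gas phase, 14.9 kcal/mol, is smaller than that of partner A, 48.6 kcal/mol. I set beside it an electronic interaction energy of 8.7 kcal/mol between the two distorted partners at the transition state at B3LYP-D3(BJ)/def2-SVP in the gas phase. Then the frontier orbitals. The gap from the HOMO of partner B to the LUMO of partner A at B3LYP-D3(BJ)/def2-SVP, 9.7 eV, is larger than the gap from the HOMO of partner A to the LUMO of partner B at B3LYP-D3(BJ)/def2-SVP, 7.0 eV.

Geometry now. I take the bond to nitrogen. The path finishes with C8-N6 measuring 1.39 Å at the product end of the path, and the optimised structure has C8-N6 measuring 1.92 Å at the transition state. The forecast of 2.05 Å for C8-N6 is 0.13 Å longer than the calculated value and counts as a hit. I move to the bond that breaks. The path opens with C8-O2 measuring 1.36 Å at the reactant end of the path and reaches C8-O2 measuring 1.69 Å at the transition state. The forecast of 1.90 Å for C8-O2 is 0.21 Å longer than the calculated value. One length remains. The ring also holds C3-O2 measuring 1.60 Å, and the path ends with C3-O2 measuring 1.36 Å at the product end of the path.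

I need one convention for the electrons: by bond order is meant the Wiberg bond order in the IAO basis, by charge the IAO charge, at B3LYP-D3(BJ)/def2-SVP. The ring carries C8-N6 with a bond order of 0.47 at the transition state, C3-O2 with a bond order of 0.62 and C8-O2 with a bond order of 0.58. The old multiple bond shows C3-N6 with a bond order of 2.18. Charge comes next. On partner B, the path opens with 0.15 e on C3 at the reactant end of the path and -0.26 e on N6. It reaches 0.26 e on C3 at the transition state and -0.36 e on N6. Across the two molecules, partner A has given up 0.04 e of charge at the transition state, and partner B has taken up 0.04 e of charge at the transition state.

How far have the bonds come? C8-N6 stands at 42% of its change in bond order at the transition state. C3-O2 stands at 59% of its change in bond order, and C8-O2 stands at 45% of its change in bond order. On average the three forming and breaking bonds stand at 49% of their change in bond order, with a synchronicity of 0.90 at the transition state. Along the path the bonds change in one stage. On the position along the path: the blind forecast that the transition state would be central holds: the saddle point is central.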